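In `CC/[CH:7]=[CH:9]/C(=[OH+])[C:5](C)=[CH2:2]>>CC[C@H:7]1[CH2:2][C+:5](C)C(O)=[CH:9]1`, C7 carries an ethyl group and one hydrogen, and C9 carries one hydrogen and the carbon that bears the oxygen. C5 carries a methyl group and is joined to that same carbon, and C2 is a methylene end.

As drawn, from left to right, this step is a Nazarov cyclisation.

What is the starting molecule? It is an open-chain cation. The oxygen-bearing carbon stands between two alkene arms: one is the double bond C7-C9, drawn trans across the ethyl group and the oxygen-bearing carbon, and the other is the double bond C2-C5. The oxygen is double-bonded to its carbon, and it carries a hydrogen and the formal positive charge. Along the chain from C2 to C7 stand five carbons: C2, C5, the oxygen-bearing carbon, C9 and C7.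

Which bonds change? The two ends of the chain are C2 and C7, and C2-C7 forms between them. C2-C5 drops to a single bond. C7-C9 drops to a single bond.

What is new in the product? The drawn product holds a five-membered ring. C2 is now a ring methylene, and C7 is a stereocentre bearing the ethyl group and one hydrogen. C5 bears the methyl group and the formal positive charge. The oxygen is a hydroxyl group, and its carbon is double-bonded to C9.

Barriers from the reactant at its lowest located minimum, in electronic energy, in the gas phase, on geometries optimised at B3LYP-D3(BJ)/def2-SVP. Between B3LYP/def2-SVP and B3LYP-D3(BJ)/def2-SVP this step's barrier moves by -1.9 kcal/mol: from 19.3 kcal/mol to 17.4 kcal/mol. Of its class 130 steps are computed alike: for them that move has a median of -1.5 kcal/mol, and eight of ten lie between -2.3 kcal/mol and -0.6 kcal/mol: this step lies inside that span. Add the class's median to a barrier at B3LYP/def2-SVP: in eight of ten or more of these steps the sum lay within 0.9 kcal/mol of the barrier at B3LYP-D3(BJ)/def2-SVP; on a next step of the class allow for as much. This step's own sum, 17.8 kcal/mol, misses its barrier at B3LYP-D3(BJ)/def2-SVP by 0.4 kcal/mol: within the allowance; without the median added the miss is 1.9 kcal/mol; this step is one of the 130 steps counted.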